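Look at the reaction as drawn: `O=C1CC[N+:5](=[CH2:8])[N-:1]1.CC(=O)N[CH:9]=[CH2:2]>>CC(=O)N[C@@H:9]1[CH2:8][N:5]2CCC(=O)[N:1]2[CH2:2]1`. What sits on the reacting atoms? In `[CH2:8]=[N+:5]1CCC(=O)[N-:1]1`, N5 carries the formal positive charge and is double-bonded to a methylene end, C8. Its ring neighbour N1 carries the formal negative charge and is bonded to the ring carbonyl carbon. In `[CH2:2]=[CH:9]NC(C)=O`, the acetamido group stands on C9, and C2 is a bare methylene end of the double bond.

As drawn, from left to right, this step is a 1,3-dipolar cycloaddition of an azomethine imine to an alkene.

What has to change? Two bonds must form, C8-C9 and N1-C2, and a new ring closes through C8, N5, N1, C2 and C9. C8-N5 drops to a single bond, and so does C9-C2.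

How hard should this step be? The forecaster thought the ring carbonyl pulled electron density from N1. It reasoned that the acetamido nitrogen pushed density toward C2. It concluded that C2 should be the nucleophilic carbon of the alkene. The forecaster judged that bonding C2 to the anionic N1 went against the electronic preference. That mismatch would cost some extra activation. For the overall energy, the forecaster reasoned that trading a carbon-carbon pi bond and the dipole for two new single bonds was favourable. It expected the loss of charge separation to add to that gain.

Now, how high is the climb? What follows is electronic energy at ωB97M-V/def2-TZVP on geometries from B3LYP-D3(BJ)/def2-SVP in the gas phase, with each barrier counted from the separated molecules, wherever nothing else is named. The calculation finds an 11.6 kcal/mol barrier in electronic energy above the separated molecules at ωB97M-V/def2-TZVP//B3LYP-D3(BJ)/def2-SVP in the gas phase. The blind forecast of 19.0 kcal/mol for the barrier in electronic energy above the separated molecules at ωB97M-V/def2-TZVP//B3LYP-D3(BJ)/def2-SVP in the gas phase came out 7.4 kcal/mol too high.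

What happens to that number on the same geometries at other levels? With the saddle point and the minima on both sides kept as optimised at B3LYP-D3(BJ)/def2-SVP, the barrier in electronic energy above the separated molecules in the gas phase comes to 7.6 kcal/mol at B3LYP-D3(BJ)/def2-SVP, 16.1 kcal/mol at B3LYP/6-31G(d), 6.9 kcal/mol at B3LYP-D3(BJ)/6-31G(d), 10.9 kcal/mol at ωB97X-D/6-311+G(d,p) and 11.6 kcal/mol at ωB97M-V/def2-TZVP. Next, set these beside the level that made the geometries. From B3LYP-D3(BJ)/def2-SVP to B3LYP/6-31G(d)//B3LYP-D3(BJ)/def2-SVP the barrier, counted from the separated molecules, rises by 8.5 kcal/mol; both barriers are in electronic energy in the gas phase. Then, from B3LYP-D3(BJ)/def2-SVP to B3LYP-D3(BJ)/6-31G(d)//B3LYP-D3(BJ)/def2-SVP the barrier, counted from the separated molecules, moves by 0.7 kcal/mol: the two values count as about the same; both barriers are in electronic energy in the gas phase. Finally, from B3LYP-D3(BJ)/def2-SVP to ωB97X-D/6-311+G(d,p)//B3LYP-D3(BJ)/def2-SVP the barrier, counted from the separated molecules, rises by 3.3 kcal/mol; both barriers are in electronic energy in the gas phase.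

What about a solvent around the molecules? The barrier, counted from the separated molecules, rises by 2.9 kcal/mol on the way from the gas phase into a conductor-like polarizable continuum model of toluene, at B3LYP-D3(BJ)/def2-SVP, in electronic energy. Next, the barrier, counted from the separated molecules, rises by 2.5 kcal/mol on the way from the gas phase into the SMD (solvation model based on density) continuum model of toluene, at B3LYP-D3(BJ)/def2-SVP, in electronic energy. The second solvent comes now. The barrier, counted from the separated molecules, rises by 5.7 kcal/mol on the way from the gas phase into a conductor-like polarizable continuum model of acetonitrile, at B3LYP-D3(BJ)/def2-SVP, in electronic energy. Then, the barrier, counted from the separated molecules, rises by 5.2 kcal/mol on the way from the gas phase into the SMD (solvation model based on density) continuum model of acetonitrile, at B3LYP-D3(BJ)/def2-SVP, in electronic energy.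

Where does the step lead? The step has a -42.4 kcal/mol reaction energy in electronic energy between the separate, relaxed molecules of the two sides at ωB97M-V/def2-TZVP//B3LYP-D3(BJ)/def2-SVP in the gas phase. The blind forecast of -36.0 kcal/mol for the reaction energy in electronic energy between the separate, relaxed molecules of the two sides at ωB97M-V/def2-TZVP//B3LYP-D3(BJ)/def2-SVP in the gas phase came out 6.4 kcal/mol too high. The path shows a -34.0 kcal/mol reaction energy in electronic energy between the minima at the two ends of the path at ωB97M-V/def2-TZVP//B3LYP-D3(BJ)/def2-SVP in the gas phase. The same path gives a -27.6 kcal/mol reaction energy in electronic energy between the minima at the two ends of the path at B3LYP-D3(BJ)/def2-SVP in the gas phase.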